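The ring of atoms in which the bonds change is the thing to find in this drawing: `FC(F)(F)[C:1]#[N+:8][O-:3].C1CC[C:5](=[S:4])C1>>FC(F)(F)[C:1]1=[N:8][O:3][C:5]2(CCCC2)[S:4]1`. As drawn, from left to right, this step is a 1,3-dipolar cycloaddition of a nitrile oxide to a thiocarbonyl group. At the saddle point that ring has five atoms: C1, N8 and O3 from one partner, S4 and C5 from the other.

As a synthetic chemist I read the two partners one at a time. The left-hand molecule, `[O-:3][N+:8]#[C:1]C(F)(F)F`, is trifluoroacetonitrile oxide, a short chain. Its carbon C1 is joined by a triple bond to N8, and N8 by a single bond to O3; N8 carries the formal plus charge and O3 the formal minus. The one substituent on that chain is the trifluoromethyl group, bonded directly to C1, so three fluorines stand on the carbon next to the reacting carbon.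

The right-hand molecule, `[S:4]=[C:5]1CCCC1`, is cyclopentanethione. Its ring has five carbons, and C5 is one of them; S4 is bonded to C5 by a double bond. C5 has two methylene groups of the ring as neighbours, and S4 has nothing else on it. There is no hydrogen on any of the reacting atoms.

Now pair the ends. Two bonds form: C1-S4 joins the nitrile carbon to sulfur, and O3-C5 joins the oxide oxygen to the thiocarbonyl carbon. Sulfur goes to the carbon bearing the trifluoromethyl group, oxygen to the carbon bearing the two methylene groups. On the product side S4-C5 drops to a single bond, and C1-N8 is drawn double where the left side has it triple. O3-N8 is drawn single on both sides. The formal charges on N8 and O3 are gone from the product.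

The product, `FC(F)(F)[C:1]1=[N:8][O:3][C:5]2(CCCC2)[S:4]1`, contains a new five-membered ring of C1, N8, O3, C5 and S4. C1 keeps the trifluoromethyl group and stands between N8 and S4. C5 keeps its carbocycle and carries O3 and S4 as well, so it is a spiro centre common to both rings: one ring all carbon, the other holding sulfur, oxygen and nitrogen. Every atom of the two reactants is in the product. How far have C1-S4 and O3-C5 come at the saddle point?

Counted from the complex of the two partners, the energies are electronic, at B3LYP-D3(BJ)/def2-SVP in the gas phase; how far a bond has come is measured by the share made of its change in Wiberg bond order from end to end of the path. 7.6 kcal/mol up to the saddle point, -35.1 kcal/mol from end to end of the path. The saddle point has C1-S4 at 2.35 Å (bond order 0.32) and O3-C5 at 2.71 Å (bond order 0.13). On the mean the two forming bonds have come 22% of their way at the saddle point; the 72 steps of its class computed alike show a median of 23%, eight of ten between 18% and 25%: this step lies inside that span. Halved at the median of their reaction energies, -35.0 kcal/mol, these steps show a median of 20% at the saddle points of the more downhill half and of 24% in the other half: in this class the bonds have come less far at the saddle points of the more downhill steps; this step is of the more downhill half. Three classes computed alike, in the order of their median reaction energies, each with that median and with the median of how far the bonds have come at its saddle points: this step's own class, 72 steps: -35.0 kcal/mol, 23%; 170 steps of the kind a loss of carbon dioxide from a beta-lactone ([2+2] cycloreversion to an alkene): -14.9 kcal/mol, 59%; 237 steps of the kind a loss of carbon dioxide from a 1,3,4-oxathiazol-2-one to a nitrile sulfide: +8.3 kcal/mol, 62%. On a next step of this step's class allow for 5 points to either side of the class's median: eight of ten or more of its steps lie within that; less far the more downhill that next step is. This step's reaction energy is better taken from ωB97M-V/def2-TZVP, which on the same geometries gives -46.2 kcal/mol. At ωB97M-V/def2-TZVP the median reaction energy for this step's class would be about -45 kcal/mol in place of -35.0 kcal/mol. At ωB97M-V/def2-TZVP the median reaction energy for the loss of carbon dioxide from a 1,3,4-oxathiazol-2-one to a nitrile sulfide would be about +17 kcal/mol in place of +8.3 kcal/mol.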